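One bond has to be made and one broken in `FC(F)(F)[C@H:3]([CH:1]=[CH2:8])[CH2:9][C:7](C(F)(F)F)=[CH2:2]>>FC(F)(F)/[CH:3]=[CH:1]\[CH2:8][CH2:2][C:7](C(F)(F)F)=[CH2:9]`: C8-C2 forms and C3-C9 breaks. The double bonds move as well: C1-C3 rises to a double bond and C9-C7 rises to a double bond, while C8-C1 drops to a single bond and C7-C2 drops to a single bond. The two trifluoromethyl groups stay where they are drawn, one on C3 and one on C7. The step drawn here, read from left to right, is a Cope rearrangement. The six atoms C8, C1, C3, C9, C7 and C2 make up the ring at the transition state, and that ring is a chair.

Anyone planning this step wants one number for the height of that saddle point, yet several can be quoted. How high is the barrier? What happens to it as each energy term comes in? From which point on the path does the count start? And where does the step end up?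

The setting, unless another is named: electronic energy, ωB97M-V/def2-TZVP//B3LYP-D3(BJ)/def2-SVP, the gas phase, with a barrier measured from the reactant at its lowest located minimum. In the calculation, the step carries a 39.1 kcal/mol barrier at ωB97M-V/def2-TZVP//B3LYP-D3(BJ)/def2-SVP in the gas phase, in electronic energy, above the reactant at its lowest located minimum.

Zero-point energy is the energy of vibration that a molecule keeps even in its lowest state. With that term included, the step shows a 38.3 kcal/mol barrier at ωB97M-V/def2-TZVP//B3LYP-D3(BJ)/def2-SVP in the gas phase, in electronic energy with zero-point energy, above the reactant at its lowest located minimum. Put beside the bare figure at the geometry level, going from electronic energy to electronic energy with zero-point energy at B3LYP-D3(BJ)/def2-SVP in the gas phase moves the barrier, counted from the reactant at its lowest located minimum, by 0.8 kcal/mol: the two values count as about the same. Enthalpy is the next kind, and here the step has a 37.6 kcal/mol barrier at ωB97M-V/def2-TZVP//B3LYP-D3(BJ)/def2-SVP in the gas phase, in enthalpy, above the reactant at its lowest located minimum. Free energy comes after that, starting from the harmonic treatment, with a 40.4 kcal/mol barrier at ωB97M-V/def2-TZVP//B3LYP-D3(BJ)/def2-SVP in the gas phase, in free energy (harmonic, 1 atm), above the reactant at its lowest located minimum. Treating the low modes after Grimme, the calculation arrives at a 39.5 kcal/mol barrier at ωB97M-V/def2-TZVP//B3LYP-D3(BJ)/def2-SVP in the gas phase, in free energy (low modes after Grimme, 1 atm), above the reactant at its lowest located minimum. Again at the geometry level, going from electronic energy to free energy (low modes after Grimme, 1 atm) at B3LYP-D3(BJ)/def2-SVP in the gas phase moves the barrier, counted from the reactant at its lowest located minimum, by 0.4 kcal/mol: the two values count as about the same. The last choice is the standard state. The harmonic treatment then comes to a 40.4 kcal/mol barrier at ωB97M-V/def2-TZVP//B3LYP-D3(BJ)/def2-SVP in the gas phase, in free energy (harmonic, 1 M), above the reactant at its lowest located minimum. The Grimme treatment comes to a 39.5 kcal/mol barrier at ωB97M-V/def2-TZVP//B3LYP-D3(BJ)/def2-SVP in the gas phase, in free energy (low modes after Grimme, 1 M), above the reactant at its lowest located minimum.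

There remains the start of the count. The minimum at the reactant end of the path is a starting point of its own. From there the step has a 32.4 kcal/mol barrier at ωB97M-V/def2-TZVP//B3LYP-D3(BJ)/def2-SVP in the gas phase, in electronic energy, above the minimum at the reactant end of the path.

That leaves the far end of the path. The step shows a -3.8 kcal/mol reaction energy at ωB97M-V/def2-TZVP//B3LYP-D3(BJ)/def2-SVP in the gas phase, in electronic energy, between the minima at the two ends of the path. The calculation also gives a -3.8 kcal/mol reaction energy at B3LYP-D3(BJ)/def2-SVP in the gas phase, in electronic energy, between the minima at the two ends of the path. A path's ends need not be the lowest conformers: between the lowest located minima of the two sides, ωB97M-V/def2-TZVP gives an electronic reaction energy of +2.1 kcal/mol, so the reaction as a whole is uphill.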